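How far does the barrier of this step depend on the calculation behind it, and what should I allow for on the next step of its kind?

Let us start from the drawing, where an acetyl group sits on one reacting carbon and a methoxy group on another: `CC(=O)/[CH:9]=[N+:4](/C)[O-:5].CO[CH:8]=[CH2:6]>>CO[C@@H:8]1[O:5][N:4](C)[C@H:9](C(C)=O)[CH2:6]1`. As drawn, from left to right, this step is a 1,3-dipolar cycloaddition of a nitrone to an alkene.

Take the nitrone, `CC(=O)/[CH:9]=[N+:4](/C)[O-:5]`, atom by atom. C9 carries one hydrogen and the acetyl group, and a double bond joins it to N4. N4 bears a methyl group and the formal positive charge. O5, bonded to N4, bears the formal negative charge. The reacting part of this molecule is the chain C9, N4, O5, with the acetyl group attached directly to its carbon end.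

Now the alkene, `CO[CH:8]=[CH2:6]`. C8 carries one hydrogen and, through its oxygen, the methoxy group. C6 is the methylene end, with two hydrogens and a double bond to C8.

Two bonds form in this step. C9-C6 joins the carbon bearing the acetyl group to the methylene end, and O5-C8 joins the nitrone oxygen to the carbon bearing the methoxy group. C9-N4 drops to a single bond, and C6-C8 drops to a single bond. The transition state of this step is exo, with the acetyl carbonyl group s-trans to the C9-N4 double bond, and in it the reacting atoms form a ring of five atoms.

The product, `CO[C@H:8]1[CH2:6][C@@H:9](C(C)=O)[N:4](C)[O:5]1`, holds a new five-membered ring of O5, N4, C9, C6 and C8. In it C8 bears O5 and the methoxy group, C9 bears C6 and the acetyl group, and N4 and O5 carry no formal charge.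

Barriers from the separated molecules, in electronic energy, in the gas phase, on geometries optimised at B3LYP-D3(BJ)/def2-SVP. This step's barrier reads 6.8 kcal/mol at B3LYP-D3(BJ)/def2-SVP and 11.3 kcal/mol at ωB97M-V/def2-TZVP, a move by +4.5 kcal/mol. Its class, 299 steps computed alike, has a median of +5.3 kcal/mol for that change, with eight of ten from +4.1 kcal/mol to +6.8 kcal/mol: this step lies inside that span. In eight of ten or more of these steps the class's median, added to the barrier at B3LYP-D3(BJ)/def2-SVP, gave the barrier at ωB97M-V/def2-TZVP to within 1.5 kcal/mol: on a next step of the class computed alike allow for that much. On this step itself 6.8 kcal/mol with the median added gives 12.1 kcal/mol, 0.8 kcal/mol from the 11.3 kcal/mol at ωB97M-V/def2-TZVP: within that allowance.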